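`FC(F)[CH2:1][OH:9].C/[N:4]=[CH:6]/C1CC1`

Bonds to make: H1-C6 and H9-N4. Bonds to break: H1-C1 and O9-H9. As drawn: `FC(F)[CH2:1][OH:9].C/[N:4]=[CH:6]/C1CC1>>FC(F)[CH:1]=[O:9].C[NH:4][CH2:6]C1CC1`. As drawn, from left to right, this step is an uncatalysed transfer of two hydrogens from an alcohol to an imine.

Reading the structures. The alcohol `[OH:9][CH2:1]C(F)F` has C1 carrying O9, H1 and one further hydrogen, and C1 is joined to a carbon with two fluorines on it. H9 sits on O9. The imine `C/[N:4]=[CH:6]/C1CC1` has a methyl group on N4 and a three-membered ring on C6. So H1 has to travel from C1 to C6, and H9 from O9 to N4. N4 and C6 are the two ends of the imine double bond, and each of them takes up a hydrogen. C1 and O9 are the two ends of the single bond in the alcohol, and each of them gives one up. On the product side, C1-O9 rises to a double bond and C6-N4 drops to a single bond. The ring on C6 and the two fluorines appear unchanged on both sides. What the drawing leaves open is the height of the climb, the place of the transition state and the order of the bond changes; each gets its question below.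

Two conventions for these notes. The level is B3LYP-D3(BJ)/def2-SVP in the gas phase, the energies are given in electronic energy and a barrier is counted from the complex of the two partners, unless something else is named. By bond order is meant the Wiberg bond order in the IAO basis, by charge the IAO charge.

Follow H9 between O9 and N4, and H1 between C1 and C6. In the calculation, the point at 25% of the stretch of the path in which the bonds change has an electronic energy at B3LYP-D3(BJ)/def2-SVP in the gas phase of 25.8 kcal/mol above the complex of the two partners, with 1.72 Å for H1-C6 (bond order 0.12), 1.32 Å for H9-N4 (0.38), 1.14 Å for H1-C1 (0.80), 1.17 Å for O9-H9 (0.51).

Where does the transition state lie? The transition state comes at 48% of the stretch of the path in which the bonds change. And what do the four bonds look like there? The point at 48% of the stretch of the path in which the bonds change has an electronic energy at B3LYP-D3(BJ)/def2-SVP in the gas phase of 32.5 kcal/mol above the complex of the two partners, with 1.51 Å for H1-C6 (bond order 0.33), 1.08 Å for H9-N4 (0.71), 1.28 Å for H1-C1 (0.57), 1.54 Å for O9-H9 (0.18).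

How high is the barrier? The calculation gives a barrier of 32.5 kcal/mol in electronic energy above the complex of the two partners at B3LYP-D3(BJ)/def2-SVP in the gas phase. Beside it stands a barrier of 38.0 kcal/mol in electronic energy above the complex of the two partners at ωB97M-V/def2-TZVP//B3LYP-D3(BJ)/def2-SVP in the gas phase.

Is the transition state early, central or late? Early or late is judged here by the bond orders: on average the four forming and breaking bonds have come 57% of their way at the transition state (early under 40%, late over 60%), which makes it central; the place on the way, in per cent of the stretch, is a second measure.

Do the four bonds change together or one after the other? Along the path O9-H9 changes before H1-C1, and along the path H1-C6 lags behind H9-N4. The path has a single stage.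

At what point has each bond made half of its change? H9-N4 has made half of its change by 32% of the stretch of the path in which the bonds change, and O9-H9 has made half of its change by 32% of that stretch. For the other hydrogen, H1-C6 has made half of its change by 55% of that stretch, and H1-C1 has made half of its change by 54% of that stretch.

Now look at H1 between C1 and C6, and at the former H9 on N4. The point at 75% of the stretch of the path in which the bonds change has an electronic energy at B3LYP-D3(BJ)/def2-SVP in the gas phase of 23.8 kcal/mol above the complex of the two partners, with 1.17 Å for H1-C6 (bond order 0.75), 1.02 Å for H9-N4 (0.83), 1.67 Å for H1-C1 (0.16), 1.73 Å for O9-H9 (0.07). At 75% of that stretch the path is not yet at its end: the energy there lies 9.3 kcal/mol above the minimum at the product end of the path. The step has a 14.5 kcal/mol reaction energy in electronic energy between the minima at the two ends of the path at B3LYP-D3(BJ)/def2-SVP in the gas phase.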